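`C[C:3]1=[CH:4][CH:1]=[CH:8]C1.N#C/[CH:6]=[CH:2]\C#N`

Let us start with the bonds. C3-C6 forms and C8-C2 forms; these are the two new bonds between the two molecules. Within the five-membered carbocycle `C[C:3]1=[CH:4][CH:1]=[CH:8]C1`, C3-C4 drops to a single bond, C1-C8 drops to a single bond, and C4-C1 rises to a double bond. In the partner `N#C/[CH:6]=[CH:2]\C#N`, C6-C2 drops to a single bond. Nothing is marked as breaking outright.

Now we read the substituents off the drawing. C3 carries the methyl group, while C8 carries a hydrogen. C6 and C2 each carry one cyano group, and the two cyano groups stand on the same side of the double bond. What comes out is the bicyclic product `C[C@@:3]12[CH:4]=[CH:1][C@@H:8](C1)[C@@H:2](C#N)[C@H:6]2C#N`, with the methyl group at the bridgehead C3 and the cyano groups on the neighbouring carbons C6 and C2. At the saddle point the reacting atoms form a ring of six atoms, and the calculation has it as the exo approach.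

We have one set of optimised structures here, namely the saddle point and the minima on either side of it. Every other level is a single point on those structures. Before we write any energy on the board, let us fix the convention: the level is B3LYP-D3(BJ)/def2-SVP in the gas phase and the energies are given in electronic energy, unless something else is named; a barrier is counted from the separated molecules.

So what is open? How high is the barrier of this step, and by how much does the number differ when another level is put on the same structures? What does the dispersion term alone do to it?

We take the dispersion term as our opening item, staying with the same basis set: at B3LYP-D3(BJ)/def2-SVP, in electronic energy, the D3(BJ) dispersion term lowers the barrier, counted from the separated molecules, by 11.3 kcal/mol.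

Then we leave the geometry's own level for the next name on our list. As the single points have it, going from B3LYP-D3(BJ)/def2-SVP to M06-2X/6-311+G(d,p)//B3LYP-D3(BJ)/def2-SVP, in electronic energy in the gas phase, raises the barrier, counted from the separated molecules, by 1.8 kcal/mol.

For the remaining name on the list, going from B3LYP-D3(BJ)/def2-SVP to ωB97X-D/def2-TZVP//B3LYP-D3(BJ)/def2-SVP, in electronic energy in the gas phase, raises the barrier, counted from the separated molecules, by 6.9 kcal/mol.

With the shifts on the board we can write down the barriers themselves, one level after another. On the geometries optimised at B3LYP-D3(BJ)/def2-SVP, the saddle point's and those of the minima on both sides, the barrier in electronic energy above the separated molecules in the gas phase comes to 4.1 kcal/mol at B3LYP-D3(BJ)/def2-SVP, 15.4 kcal/mol at B3LYP/def2-SVP, 5.9 kcal/mol at M06-2X/6-311+G(d,p), 5.1 kcal/mol at M06-2X/6-31G(d) and 11.0 kcal/mol at ωB97X-D/def2-TZVP.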